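Two bonds have to be made in `CC[N+:3](=[CH2:2])[O-:4].CC/[CH:1]=[N:9]/C>>CC[N:3]1[CH2:2][N:9](C)[C@H:1](CC)[O:4]1`: C2-N9 and O4-C1. Nothing has to be broken outright. C2-N3 drops to a single bond, and N9-C1 drops to a single bond.

Take the left side of that arrow with me. The nitrone has a methylene end, C2, double-bonded to N3. N3 holds an ethyl group and a formal positive charge, and O4 is bonded to N3 and carries a formal negative charge. The imine has C1, with its ethyl group, double-bonded to N9, with its methyl group.

Now pair the ends. C2 goes to N9 and O4 goes to C1, which closes a ring. Count it on the right side: N3, C2, N9, C1 and O4 make five atoms. N3 and O4 stay joined across the arrow. The formal charges on N3 and O4 are gone on the right side. The ethyl group on N3, the ethyl group on C1 and the methyl group on N9 all come through the arrow untouched. C1 ends up with four different substituents, a hydrogen, the ethyl group, O4 and N9, and the drawing gives it a fixed configuration.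

As drawn, from left to right, this step is a 1,3-dipolar cycloaddition of a nitrone to an imine.

This path runs through the exo transition state: the ethyl group on C1 points away from N3. You will want three answers on the way: where the transition state lies, how high it stands, and how far the forming bonds have come there. Two conventions, and then we walk. Unless something else is named, an energy here is an electronic energy at B3LYP-D3(BJ)/def2-SVP in the gas phase and a barrier is counted from the complex of the two partners. Alongside that, by bond order is meant the Wiberg bond order in the IAO basis.

Put your eye on C2-N9 and O4-C1: once 25% of the stretch of the path in which the bonds change lies behind, the electronic energy at B3LYP-D3(BJ)/def2-SVP in the gas phase has come to 8.8 kcal/mol above the complex of the two partners; C2-N9 measures 2.30 Å (bond order 0.16), O4-C1 measures 2.30 Å (0.15).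

Where does the transition state lie? The transition state is reached at 48% of the stretch of the path in which the bonds change.

How high does it stand? The calculation gives a 13.3 kcal/mol barrier at B3LYP-D3(BJ)/def2-SVP in the gas phase, in electronic energy, above the complex of the two partners. Beside it stands a 15.5 kcal/mol barrier at ωB97M-V/def2-TZVP//B3LYP-D3(BJ)/def2-SVP in the gas phase, in electronic energy, above the complex of the two partners.

How far have the two forming bonds come at this saddle point? The two forming bonds have made 39% of their change in bond order at the transition state, on average: by that measure (under 40% early, over 60% late) it is early; where it lies on the way, in per cent of the stretch, is another measure. The path has a single stage.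

Now look at C2-N9 and O4-C1 on the other side of the transition state: once 73% of the stretch of the path in which the bonds change lies behind, the electronic energy at B3LYP-D3(BJ)/def2-SVP in the gas phase has come to 3.0 kcal/mol above the complex of the two partners; C2-N9 measures 1.59 Å (bond order 0.85), O4-C1 measures 1.92 Å (0.57).

The path goes on beyond the point at 73% of that stretch: the energy there is still 18.4 kcal/mol above the minimum at the product end of the path. Across the path, the calculation gives a reaction energy of -15.4 kcal/mol at B3LYP-D3(BJ)/def2-SVP in the gas phase, in electronic energy, between the minima at the two ends of the path.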